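Read as drawn, the step `Clc1ccc([C:5]2=[CH:3][CH2:6]C[CH2:1]2)cc1>>Clc1ccc([C:5]2=[CH:1]C[CH:6]=[CH:3]2)cc1.[H][H]` has one substituent on its ring besides hydrogen: a para-chlorophenyl group on C5, the carbon of the ring double bond that bears no hydrogen. As drawn, from left to right, this step is a loss of dihydrogen from a five-membered ring (a 1,4-elimination across the ring). The reactant is a cyclopentene with that aryl group on an alkene carbon; the products are an aryl-substituted cyclopentadiene and dihydrogen. The carbocycle has five ring atoms on both sides of the arrow. Four of them carry labels, namely C1, C3, C5 and C6. The fifth is an unlabelled methylene group, which stands between C1 and C6 in reactant and product alike and which appears in none of the bonds that change.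

The two hydrogens that depart sit on two different positions of the ring. C1 is a methylene carbon that carries H1 and stands next to C5, directly beside the carbon with the aryl group. C6 is a methylene carbon that carries H6 and stands next to C3, and C3 bears one hydrogen and no other group. The chlorine is on the aryl carbon para to the one bonded to C5, and it is bonded to none of the named atoms.

The bond changes can be read from the labels. The C1-H1 bond breaks. The H6-C6 bond breaks. H6-H1 forms, and the two hydrogens leave as one molecule in the same step. That makes one new bond and two broken ones, and the remaining changes lie in the ring. C6-C3 rises to a double bond. C5-C1 rises to a double bond. C3-C5 drops to a single bond. Read along the chain C1, C5, C3, C6, the reactant has the sequence single, double, single, and the product has double, single, double. C1 and C6 each keep one hydrogen and end as alkene carbons, and C3 keeps its hydrogen. The aryl group stays on C5, which is an inner carbon of the diene in the product. The reacting atoms number six: C1, C3, C5, C6, H1 and H6.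

Counted from the minimum at the reactant end of the path, the energies are electronic, at B3LYP-D3(BJ)/def2-SVP in the gas phase; how far a bond has come is measured by the share made of its change in Wiberg bond order from end to end of the path. 61.2 kcal/mol is the barrier, +32.1 kcal/mol the reaction energy. The saddle point has H6-H1 at 0.99 Å (bond order 0.49), H6-C6 at 1.59 Å (bond order 0.38) and C1-H1 at 1.56 Å (bond order 0.40). At the saddle point the three forming and breaking bonds have come 55% of their way on the mean; its class, 128 steps computed alike, has a median of 47%, with eight of ten from 45% to 55%: this step lies at the upper edge of that span, within a point of its end. These steps split at their median reaction energy, +10.1 kcal/mol: the less uphill half has its saddle points at a median of 45%, the other half at 48%: in this class the bonds have come less far at the saddle points of the less uphill steps; this step is of the more uphill half. Its class beside two others computed alike, in the order of their median reaction energies; each gives that median and the median of how far the bonds have come at the saddle points: a 1,3-dipolar cycloaddition of an azimine to an alkyne, 158 steps: -51.5 kcal/mol, 30%; a four-electron ring opening of a 2H-oxete, 209 steps: -27.6 kcal/mol, 48%; this step's class, 128 steps: +10.1 kcal/mol, 47%. A next step of this step's class has 8 points to allow for around the class's median: eight of ten or more of its steps keep within that; less far the less uphill that next step is.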